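`C/[C:5]([C:3]#N)=[N:2]/[CH:4]=[CH2:6]`

Notes to self, groups as drawn: C5 carries a methyl group and a cyano group, whose carbon is C3, and has a double bond to N2; N2 carries a vinyl group, with C4 as the carbon on nitrogen and C6 as the methylene end. The step as drawn: `C/[C:5]([C:3]#N)=[N:2]/[CH:4]=[CH2:6]>>C[C-:5]=[N+:2]=[CH:4][CH2:6][C:3]#N`. The bonds that change in this step: a carbon-carbon bond forms, a carbon-carbon bond breaks, a carbon-nitrogen single bond becomes a double bond and a carbon-carbon double bond becomes a single bond; the members of its class, steps that start from one molecule, drawn from a public data set and recomputed here, share this pattern. Of a structure only the changing bonds, and which of them have an atom in common, decide on membership; 9 non-hydrogen atoms is the largest member's size. The reactant is an open-chain imine, drawn without formal charges. C3 changes partners: C5-C3 breaks and C6-C3 forms, so the cyano group passes from the imine carbon to the methylene end, three bonds along the chain through N2 and C4. C4-C6 drops to a single bond and C4-N2 rises to a double bond. New in the product, again open-chain: C6 now bears the cyano group as a methylene carbon, N2 stands between two double bonds with a formal positive charge, and C5 bears the methyl group and a formal negative charge. The geometries come from B3LYP-D3(BJ)/def2-SVP; the barriers, electronic energies in the gas phase, count from the minimum at the reactant end of the path. -0.4 kcal/mol: by so much this step's barrier moves from B3LYP/def2-SVP, 51.1 kcal/mol, to B3LYP-D3(BJ)/def2-SVP, 50.7 kcal/mol. Among the 38 steps of its class computed alike the median move is -1.1 kcal/mol; between -2.3 kcal/mol and +0.2 kcal/mol lie eight of ten: this step lies inside that span. A median move of -1.1 kcal/mol is less than the scatter around it: the allowance counts for more than the median; what carries over to a next step computed alike is the barrier at B3LYP/def2-SVP plus the class's median, with an allowance of 1.3 kcal/mol, as an estimate of the barrier at B3LYP-D3(BJ)/def2-SVP: it held in eight of ten or more of these steps. On this step itself the barrier at B3LYP/def2-SVP lies 0.4 kcal/mol from the one at B3LYP-D3(BJ)/def2-SVP; the median added brings it to 50.0 kcal/mol, 0.7 kcal/mol away: within the allowance; on this step the median added makes the miss larger, not smaller. This step is one of the 38 steps counted.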